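The forecaster thought at once of the two ends of the chain in `Clc1ccc([C:5]#[N+:8][S-:3])cc1.[CH2:7]=[CH2:6]>>Clc1ccc([C:5]2=[N:8][S:3][CH2:6][CH2:7]2)cc1`: S3 at one end, C5 at the other, with C6 and C7 as the carbons that have to reach them.

The step drawn here, read from left to right, is a 1,3-dipolar cycloaddition of a nitrile sulfide to an alkene.

Partner A is `[S-:3][N+:8]#[C:5]c1ccc(Cl)cc1`, which bears S3, C5 and N8, and partner B is `[CH2:7]=[CH2:6]`, which bears C6 and C7. On the left, S3 carries the formal negative charge and N8 the formal positive charge. C5-C7 and S3-C6 form. C7-C6 drops to a single bond, and N8 stays bound to C5 by a double bond in the product. The product holds a five-membered ring, with S3 next to N8 and the chlorophenyl group on C5.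

What would the climb cost? The forecaster reasoned that partner A must bend out of its straight line. Partner B should pyramidalize in the same move. The forecaster argued that the cost of this distortion would dominate the barrier.

How long should the two new bonds be at the top of the climb? The forecaster reasoned that the carbon end should give the shorter distance, since it pictured a larger orbital coefficient and a shorter final bond at C5. Sulfur's larger radius should keep S3-C6 long at that point.

What would the transition state look like? The forecaster judged that both distances would be stretched well past those of the product. It pictured partner A as only partly bent. The forecaster concluded that the transition state of this exothermic ring formation would be early.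

The first question for the calculation is how the energy divides between the two partners. The level is ωB97M-V/def2-TZVP//B3LYP-D3(BJ)/def2-SVP in the gas phase and the energies are given in electronic energy with zero-point energy, unless something else is named; a barrier is counted from the separated molecules. The 13.6 kcal/mol of electronic energy to distort partner A, the 3.2 kcal/mol of electronic energy to distort partner B and the electronic interaction energy of -13.1 kcal/mol between them add up to the barrier of 3.7 kcal/mol in electronic energy above the separated molecules at B3LYP-D3(BJ)/def2-SVP in the gas phase.

What does a surrounding medium do to that climb? Going from the gas phase to the SMD (solvation model based on density) continuum model of toluene at B3LYP-D3(BJ)/def2-SVP, in electronic energy, raises the barrier, counted from the separated molecules, by 1.4 kcal/mol. Going from the gas phase to the SMD (solvation model based on density) continuum model of acetonitrile at B3LYP-D3(BJ)/def2-SVP, in electronic energy, raises the barrier, counted from the separated molecules, by 2.1 kcal/mol.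

How high is the barrier from one functional to the next? With the saddle point and the minima on both sides kept as optimised at B3LYP-D3(BJ)/def2-SVP, the barrier in electronic energy with zero-point energy above the separated molecules in the gas phase comes to 5.1 kcal/mol at B3LYP-D3(BJ)/def2-SVP, 4.9 kcal/mol at B3LYP-D3(BJ)/6-31G(d), 4.3 kcal/mol at PBE0-D3(BJ)/def2-SVP, 10.5 kcal/mol at ωB97X-D/def2-TZVP and 9.3 kcal/mol at ωB97M-V/def2-TZVP. The blind forecast of 15.0 kcal/mol for the barrier in electronic energy with zero-point energy above the separated molecules at ωB97M-V/def2-TZVP//B3LYP-D3(BJ)/def2-SVP in the gas phase was 5.7 kcal/mol too high.

Where does the step end? The path runs in one stage. Between its two ends stands a reaction energy in electronic energy with zero-point energy between the separate, relaxed molecules of the two sides at ωB97M-V/def2-TZVP//B3LYP-D3(BJ)/def2-SVP in the gas phase that comes to -49.5 kcal/mol.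

Which frontier orbitals face each other across the two partners? Partner A has the HOMO of partner A at -5.8 eV at B3LYP-D3(BJ)/def2-SVP and the LUMO of partner A at -2.1 eV at B3LYP-D3(BJ)/def2-SVP. Partner B has the HOMO of partner B at -7.5 eV at B3LYP-D3(BJ)/def2-SVP and the LUMO of partner B at 0.1 eV at B3LYP-D3(BJ)/def2-SVP. The gap from the HOMO of partner B to the LUMO of partner A at B3LYP-D3(BJ)/def2-SVP, 5.4 eV, is smaller than the gap from the HOMO of partner A to the LUMO of partner B at B3LYP-D3(BJ)/def2-SVP, 6.0 eV.

Now the new bond C5-C7. The finished ring has a C5-C7 distance of 1.53 Å at the product end of the path. The optimised saddle structure has a C5-C7 distance of 2.28 Å at the transition state. The forecast of 2.20 Å for C5-C7 was 0.08 Å too short, which counts as a hit.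

The sulfur end comes next. In the product ring the calculation has an S3-C6 distance of 1.85 Å at the product end of the path. The computed structure of the transition state has an S3-C6 distance of 2.76 Å at the transition state. The forecast of 2.50 Å for S3-C6 was 0.26 Å too short.

How far have the bonds come at the transition state? The bond orders are of Wiberg's kind, in the IAO basis and the charges are IAO charges, at B3LYP-D3(BJ)/def2-SVP. The two forming bonds stand at a bond order of 0.27 for C5-C7 at the transition state and a bond order of 0.25 for S3-C6. Beside them come a bond order of 2.12 for C5-N8 and a bond order of 1.71 for C7-C6. On the sulfur end there is a charge of -0.09 e on S3 at the reactant end of the path, and then a charge of 0.04 e on S3 at the transition state. C5-C7 has made 27% of its change in bond order, and S3-C6 has made 26% of its change in bond order. The two forming bonds have made 27% of their change in bond order on average. The blind forecast that the transition state would be early holds: the transition state is early.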